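Three bonds have to be made or broken in `CCOC(=O)[C@@H:1](C(C)C)[C:9](=O)[N:3]=[N+:4]=[N-:6]>>CCOC(=O)[C@@H:1](C(C)C)[N:3]=[C:9]=O.[N:4]#[N:6]`: C1-N3 forms, while C1-C9 and N3-N4 break. As drawn, from left to right, this step is a Curtius rearrangement.

What is the starting molecule? It is an acyl azide, and no ring stands anywhere in it. C1 is a stereocentre with four groups on it: a hydrogen, an isopropyl group, an ethyl ester group and C9. C9 is a carbonyl carbon, doubly bonded to its oxygen and singly bonded to C1 and to N3. Beyond N3 the azide chain runs through N4 to N6. N3 and N4 are joined by a double bond, as are N4 and N6; N4 bears the formal positive charge and N6 the formal negative charge.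

Which atoms change partners? C1 gives up C9 as a neighbour and takes N3 in its place, and the stereo mark at C1 is drawn with N3 in the position that C9 held. N3 parts from N4. The hydrogen on C1 stays there, and no bond inside the ethyl ester group or the isopropyl group stands among those that change.

What is new in the products? There are two of them. One is an isocyanate: C1 now bears N3, C9-N3 rises to a double bond, and C9 keeps its double bond to oxygen. The other is dinitrogen, made of N4 and N6, with N4-N6 drawn as a triple bond. Neither product carries a formal charge.

Counted from the reactant at its lowest located minimum: electronic energies, gas phase, geometries from B3LYP-D3(BJ)/def2-SVP throughout. -3.7 kcal/mol: by so much this step's barrier moves from M06-2X/def2-TZVP, 30.2 kcal/mol, to ωB97M-V/def2-TZVP, 26.5 kcal/mol. For that change the class's median is -3.8 kcal/mol over 203 steps computed alike; eight of ten lie between -4.3 kcal/mol and -3.4 kcal/mol; this step lies inside that span. For a next step of this class computed alike: add the class's median to the barrier at M06-2X/def2-TZVP and allow for 0.5 kcal/mol: so near the sum came to the barrier at ωB97M-V/def2-TZVP in eight of ten or more of these steps. Tried on this step: 26.4 kcal/mol expected, 26.5 kcal/mol found at ωB97M-V/def2-TZVP: off by 0.1 kcal/mol, inside the allowance.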